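`[CH:3]#[N+:7][NH-:1].CC(C)C[CH:5]=[CH2:6]`

Take nothing on trust; start with the atoms. The ring in which the bonds change has five members: N1, N7 and C3 from `[CH:3]#[N+:7][NH-:1]`, and C5 and C6 from `CC(C)C[CH:5]=[CH2:6]`. In the three-atom partner C3 carries a hydrogen and is drawn with a triple bond to N7, which bears a formal positive charge; N1, with one hydrogen, bears the formal negative charge. In the alkene, C5 holds the isobutyl chain and C6 is the methylene end. The product `CC(C)C[C@H:5]1[CH:3]=[N:7][NH:1][CH2:6]1` is a five-membered ring.

What must happen to get from one drawing to the other? C3-C5 forms and N1-C6 forms. C3-N7 drops to a double bond, and C5-C6 drops to a single bond. C5 becomes a stereocentre in the product as drawn.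

The drawings leave several things open. Where on the way does the top of the energy profile lie? How high is it? How far has each of the two new bonds come at a given place? Does the path pass through any resting place between the two ends?

Answering any of these needs an agreed measure. For the bonds, the bond orders are of Wiberg's kind, in the IAO basis. For the energies, the level is B3LYP-D3(BJ)/def2-SVP in the gas phase and the energies are given in electronic energy, unless something else is named; a barrier is counted from the complex of the two partners.

The reactant end comes up for inspection now, and the thing to look at is the pair of gaps across which the partners face each other, carbon to carbon and nitrogen to carbon. In the calculation, at 4% of the stretch of the path in which the bonds change the electronic energy at B3LYP-D3(BJ)/def2-SVP in the gas phase is 6.8 kcal/mol above the complex of the two partners, with C3-C5 at 2.68 Å (bond order 0.06), N1-C6 at 2.70 Å (0.06).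

Next to be known is the place of the summit. Here the computed path is plain: the transition state comes at 34% of the stretch of the path in which the bonds change. What do the two gaps look like there? The optimised saddle point is the place to look: at 34% of the stretch of the path in which the bonds change the electronic energy at B3LYP-D3(BJ)/def2-SVP in the gas phase is 10.9 kcal/mol above the complex of the two partners, with C3-C5 at 2.30 Å (bond order 0.27), N1-C6 at 2.43 Å (0.23). As a verdict on its position, judged by how far the bond changes have come, the transition state is early.

A sceptic asks whether the height depends on the method. The path's own value is a 10.9 kcal/mol barrier in electronic energy above the complex of the two partners at B3LYP-D3(BJ)/def2-SVP in the gas phase. A single-point energy on the same geometry yields a 12.3 kcal/mol barrier in electronic energy above the complex of the two partners at ωB97M-V/def2-TZVP//B3LYP-D3(BJ)/def2-SVP in the gas phase.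

Beyond the summit, the question is where each new bond reaches its midpoint. For the carbon-carbon contact, C3-C5 is half changed at 50% of the stretch of the path in which the bonds change. For the nitrogen-carbon contact, N1-C6 is half changed at 55% of that stretch.

Is there a stop on the way, an intermediate with one bond made and the other open? On this the calculation is explicit: the path runs in one stage.

What remains is the product end, where the ring atoms to inspect are again the two new links, together with the energy of the closing ring: at 99% of the stretch of the path in which the bonds change the electronic energy at B3LYP-D3(BJ)/def2-SVP in the gas phase is 43.6 kcal/mol below the complex of the two partners, with C3-C5 at 1.57 Å (bond order 0.96), N1-C6 at 1.68 Å (0.91).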